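`C[C:8]1=[CH:1][S:5][C@H:6]1C1CC1>>C/[C:8]([CH:1]=[S:5])=[CH:6]\C1CC1`

`CC(C)O[C@@H:6]1[C:8](C)=[CH:1][S:5]1>>CC(C)O/[CH:6]=[C:8](\C)[CH:1]=[S:5]`

Read from left to right, both reactions drawn here are of one class: each is a four-electron ring opening of a 2H-thiete.

The single change between the two structures is one group: a cyclopropyl ring in the cyclopropyl member, and an isopropoxy group, attached through its oxygen, in the isopropoxy member. Each reactant is a four-membered ring holding one sulfur atom and one carbon-carbon double bond. Around the ring the atoms run S5, C1, C8, C6; C1 carries a hydrogen, C8 a methyl group, and C6 a hydrogen and the group that varies. That group therefore sits directly on an atom of the bond that breaks. In both reactions S5-C6 breaks and no new bond forms, so the ring opens. S5-C1 rises to a double bond, C8-C6 rises to a double bond, and C1-C8 drops to a single bond. Each product is an open chain with S5 at one terminus and C6, bearing its hydrogen and the varied group, at the other; the methyl group stays on C8.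

For either member a barrier is the height above the reactant at its lowest located minimum; two barriers that lie 1.0 kcal/mol or less apart count as too close to call; the geometries come from B3LYP-D3(BJ)/def2-SVP for both kinds of energy, the harmonic frequencies from the same level; the numbers compared are barriers at B3LYP-D3(BJ)/def2-SVP in the gas phase; for the free energies every molecule counts as an ideal gas at 1 atm and 298.15 K. The cyclopropyl member comes to a barrier of 19.5 kcal/mol in electronic energy, the isopropoxy member to one of 8.8 kcal/mol, a gap of 10.7 kcal/mol with the isopropoxy member as the lower. In free energy the calculation gives 18.3 kcal/mol for the cyclopropyl member and 8.1 kcal/mol for the isopropoxy member: the two lie 10.2 kcal/mol apart, and the isopropoxy member has the lower barrier. The change from electronic energy to free energy moves the cyclopropyl member's barrier by -1.2 kcal/mol and the isopropoxy member's by -0.7 kcal/mol; the isopropoxy member's barrier less the cyclopropyl member's makes a gap of -10.7 kcal/mol before the change and of -10.2 kcal/mol after, a move of 0.5 kcal/mol. Taking the counted pairs of the class together, 54 pairs of 45 reactions, the median size of a barrier's move is 0.9 kcal/mol, that of a gap's move 0.2 kcal/mol; 0.5 kcal/mol or less is the move of eight gaps in ten; of the 37 pairs whose gap is called in electronic energy, the order in free energy is the same in 35, the reverse in none and too close to call in 2; this pair is among those counted. Where a further pair of the class comes in, take the gap in electronic energy as the estimate of the gap in free energy, usually to within 0.5 kcal/mol; the barriers themselves move at least twice as far: 0.9 kcal/mol in the median against 0.2 kcal/mol; these numbers are on the change of the kind of energy alone, not on how true the harmonic treatment is. Worked on this pair: a move of 0.5 kcal/mol, within the allowance of 0.5 kcal/mol; the pair's order holds: the isopropoxy member has the lower barrier in electronic energy and in free energy.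

How often such an estimate holds was counted on some computed cases of the class; for further cases it may hold less often.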